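Bonds to break and remake, by label, in this step: `[H]/[N:7]=[C:2]1/[CH:5]2[C:3]1(N)[CH:1]2C>>C/[CH:1]=[C:3](/N)[CH:5]=[C:2]=[NH:7]`. Two carbon-carbon bonds break and two carbon-carbon single bonds become double bonds: this step and the other members of its class, steps that start from one molecule, taken from two public data sets and computed anew, share this pattern of bonds. Of a structure only the changing bonds, and which of them have an atom in common, decide on membership; 10 non-hydrogen atoms is the largest member's size.

C3-C2 and C5-C1 are the two to break, and C3-C1 and C5-C2 are the two that rise to a double bond. The reactant's skeleton is four ring carbons, C1, C2, C3 and C5, arranged as two three-membered rings that share the C3-C5 bond. C3 and C5 are the bridgeheads: C3 bears an amino group and C5 a hydrogen. C2 is one bridging carbon. It bears no hydrogen and carries a double bond to N7, an imine nitrogen with one hydrogen. C1 is the other bridging carbon, with a methyl group and a hydrogen. Breaking C3-C2 opens the ring of C2, C3 and C5; breaking C5-C1 opens the ring of C1, C3 and C5. The product has no ring: it is an open chain running from the methyl group on C1 to N7. New in it are the C3-C1 double bond, which makes an enamine unit with the amino group on C3, and the C5-C2 double bond, which leaves C2 bearing two double bonds, to C5 and to N7, as a ketenimine.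

Barriers from the minimum at the reactant end of the path, in electronic energy, in the gas phase, on geometries optimised at B3LYP-D3(BJ)/def2-SVP. The barrier of this step: 38.9 kcal/mol at B3LYP-D3(BJ)/def2-SVP; 42.9 kcal/mol at ωB97M-V/def2-TZVP; the move, +4.0 kcal/mol. Among the 67 steps of its class computed alike the median move is +4.6 kcal/mol; between +2.3 kcal/mol and +6.7 kcal/mol lie eight of ten: this step lies inside that span. For a next step computed alike expect the barrier at ωB97M-V/def2-TZVP within 2.3 kcal/mol of its barrier at B3LYP-D3(BJ)/def2-SVP plus the class's median: it held in eight of ten or more of these steps. This step's own barriers, 38.9 kcal/mol at B3LYP-D3(BJ)/def2-SVP and 42.9 kcal/mol at ωB97M-V/def2-TZVP, differ by 4.0 kcal/mol; the sum with the median, 43.5 kcal/mol, is 0.6 kcal/mol off, within the allowance. The 67 steps counted include this step.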